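What could the forecaster see, and what could it not? It had the structures of the two molecules, the bonds that change, the level and the medium. It had no number from the calculation, neither a length nor an energy.

The step in question is `Cl[C:2]#[N+:5][N-:6]c1ccccc1.NC(=O)[CH:4]=[CH2:9]>>NC(=O)[C@H:4]1[C:2](Cl)=[N:5][N:6](c2ccccc2)[CH2:9]1`. The step drawn here, read from left to right, is a 1,3-dipolar cycloaddition of a nitrile imine to an alkene. Partner A is `Cl[C:2]#[N+:5][N-:6]c1ccccc1`, which bears C2, N5 and N6, and partner B is `[CH2:9]=[CH:4]C(N)=O`, which bears C4 and C9.

What can be read off the drawing? Partner A is a chain of three atoms, C2, N5 and N6, with chlorine on C2 and a phenyl ring on N6. Partner B has the amide group on C4, and C9 is its methylene end. Two bonds form, C2-C4 and N6-C9. C2 and N6 are the two ends of the chain, and C4 and C9 are the two carbons of the double bond, so each end of the chain finds one carbon of the alkene. The double bond C4-C9 drops to a single bond, and the triple bond C2-N5 drops to a double bond. The product holds a ring of five atoms. Chlorine, the phenyl ring and the amide group all stay on the atoms that carry them at the start. This path is the s-cis one, with the oxygen of the carbonyl group on C4 on the same side of its bond to C4 as the double bond C4-C9.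

Which of the two new bonds should be the shorter at the saddle point? The forecaster thought that the amide group on C4 would pull electron density from the alkene and leave C9 the poorer carbon. The forecaster expected the bond to the unsubstituted end to run a little ahead of the other, and it expected the bond to the substituted C4 to lag slightly. It guessed a length for each of the two, with N6-C9 the shorter.

What should the saddle point look like as a whole? Both forming bonds should stay well short of full formation, and the forecaster concluded that the transition state would be early.

How high should the barrier be? The forecaster judged that this addition would be fairly easy, and it guessed a value for the barrier counted from the complex of the two partners. It reasoned that the climb from the complex would include part of the binding given up on the way.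

Now the climb itself. Barriers are counted from the complex of the two partners; unless something else is named they are given in electronic energy, in the gas phase, at ωB97M-V/def2-TZVP//B3LYP-D3(BJ)/def2-SVP. Keeping the structures of the saddle point and of the minima on both sides as B3LYP-D3(BJ)/def2-SVP gave them, the barrier in electronic energy above the complex of the two partners in the gas phase is 5.5 kcal/mol at B3LYP-D3(BJ)/def2-SVP, 4.5 kcal/mol at PBE0-D3(BJ)/def2-SVP, 7.4 kcal/mol at ωB97X-D/6-311+G(d,p), 7.6 kcal/mol at ωB97X-D/def2-SVP and 7.2 kcal/mol at ωB97M-V/def2-TZVP. The blind forecast of 13.5 kcal/mol for the barrier in electronic energy above the complex of the two partners at ωB97M-V/def2-TZVP//B3LYP-D3(BJ)/def2-SVP in the gas phase lies 6.3 kcal/mol over the calculated value. The step as a whole comes with a -68.7 kcal/mol reaction energy in electronic energy between the minima at the two ends of the path at ωB97M-V/def2-TZVP//B3LYP-D3(BJ)/def2-SVP in the gas phase.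

What does the saddle point cost each molecule? The electronic distortion energy of partner B at B3LYP-D3(BJ)/def2-SVP in the gas phase, 1.8 kcal/mol, is smaller than that of partner A, 7.9 kcal/mol. Set against this cost is an electronic interaction energy of -13.2 kcal/mol between the two distorted partners at the transition state at B3LYP-D3(BJ)/def2-SVP in the gas phase.

Which pair of frontier orbitals stands closest? Partner A has the HOMO of partner A at -6.1 eV at B3LYP-D3(BJ)/def2-SVP and the LUMO of partner A at -2.4 eV at B3LYP-D3(BJ)/def2-SVP. Partner B has the HOMO of partner B at -6.9 eV at B3LYP-D3(BJ)/def2-SVP and the LUMO of partner B at -1.0 eV at B3LYP-D3(BJ)/def2-SVP. The gap from the HOMO of partner A to the LUMO of partner B at B3LYP-D3(BJ)/def2-SVP, 5.1 eV, is larger than the gap from the HOMO of partner B to the LUMO of partner A at B3LYP-D3(BJ)/def2-SVP, 4.5 eV.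

Now the saddle point itself. The optimised structure has a single imaginary frequency of 226i cm-1, and the path runs in one stage.

What are the lengths of the two forming bonds there? The calculation has a C2-C4 distance of 2.39 Å at the transition state. The forecast of 2.32 Å for C2-C4 is 0.07 Å shorter than the calculated value and counts as a hit. The other forming bond stands at an N6-C9 distance of 2.42 Å. The forecast of 2.24 Å for N6-C9 is 0.18 Å shorter than the calculated value. In the imaginary mode, C2-C4 makes up 50% of the stretching of the two forming bonds in the imaginary mode, and N6-C9 makes up 50% of the stretching of the two forming bonds in the imaginary mode. The finished ring has a C2-C4 distance of 1.52 Å at the product end of the path and an N6-C9 distance of 1.47 Å.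

One question is left, the look of the saddle point. The charges are IAO charges and the bond orders are of Wiberg's kind, in the IAO basis, at B3LYP-D3(BJ)/def2-SVP. The two forming bonds stand at a bond order of 0.19 for C2-C4 at the transition state and a bond order of 0.19 for N6-C9. The bonds of the two partners stand at a bond order of 1.69 for C4-C9 and a bond order of 1.43 for N5-N6. C2-C4 has made 19% of its change in bond order, and N6-C9 has made 20% of its change in bond order. Along the path C2-C4 and N6-C9 change together, and N6-C9 and C2-C4 are about equally far along at the transition state. The two forming bonds have made 20% of their change in bond order on average at the transition state. The blind forecast that the transition state would be early holds: the saddle point is early.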